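`C=C[C:8]1([NH2:7])[CH2:5][C:6]1(C)N`

Student: How high is the barrier for moving the amino group N7 from C8 to C6 while the three-membered ring opens, and how well could someone estimate it from the drawing alone?

Let us begin with what the forecaster could see. It had the two drawn structures, the reactant `C=C[C:8]1([NH2:7])[CH2:5][C:6]1(C)N` and the product `C=C[C:8](=[CH2:5])[C:6](C)(N)[NH2:7]`, the list of bonds that change, and the method that was to be used. It had no geometry of the saddle point and no energy of any kind.

The drawings themselves say this. In the reactant C8, C5 and C6 make up a three-membered ring. C8 carries a vinyl group and the amino group N7; C6 carries a methyl group and a second amino group; C5 is a methylene carbon. Between reactant and product C6-C5 breaks, C8-N7 breaks and C6-N7 forms. In the product C5 is a terminal methylene carbon doubly bonded to C8, and C6 bears both amino groups and the methyl group. The reacting atoms C5, C6, N7 and C8 form a ring of four atoms at the transition state.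

From these drawings the forecaster reasoned as follows. It expected the vinyl group to steady C8 as the nitrogen departs, and it expected this to ease the loosening of the bond from C8 to nitrogen. The forecaster thought that the amino group on C6 would support that carbon as the place where the nitrogen arrives. The forecaster judged that the product would lie close in energy to the reactant. In the forecaster's view a neutral shift of nitrogen, bridging two carbons while a carbon-carbon bond is given up in the same motion, should be costly. The forecaster pictured the nitrogen roughly equally placed between C8 and C6, and it expected the breaking bond to be somewhat the shorter of the two. The forecaster concluded that the transition state would be central, given the small energy difference it assumed and the even character it assumed.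

Now the geometry of the saddle point. The calculation gives C6-C5 at 2.40 Å and C8-N7 at 1.86 Å and C6-N7 at 2.26 Å at the transition state. On the two bonds to nitrogen: C6-N7 at the transition state, 2.26 Å, is longer than C8-N7, 1.86 Å.

Lengths are one view of the saddle point and bond orders are another. Here by bond order is meant the Wiberg bond order in the IAO basis, by charge the IAO charge, at B3LYP-D3(BJ)/def2-SVP on the data set's geometries. On how far each bond has come: C6-C5 has made 88% of its change in bond order at the transition state, C8-N7 has made 52% of its change in bond order, and C6-N7 has made 18% of its change in bond order. The calculation also finds that on average the three forming and breaking bonds stand at 53% of their change in bond order. For the fourth bond of the ring of reacting atoms, the calculation gives C8-C5 with a bond order of 1.35.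

With the geometry in hand, the question of height can be asked. A word on conventions: barriers are counted from the reactant as the data set optimised it on its own; unless something else is named they are given in electronic energy, in the gas phase, at B3LYP-D3/TZVP. The saddle point and the energies, at B3LYP-D3/TZVP, come from the RGD1 data set, which assigned the saddle point to this reaction with a trained classifier and reports no path followed from it at a DFT level; ours, on the data set's geometries, are the bond orders and charges, at B3LYP-D3(BJ)/def2-SVP. The data set lists this step in the opposite direction: the side told here as the reactant is the one that it lists as the product, and the barrier told here is counted from the data set's own energies of the saddle point and of that side.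

For the climb the calculation gives a barrier of 58.1 kcal/mol in electronic energy at B3LYP-D3/TZVP in the gas phase (above the reactant as the data set optimised it on its own). For the balance of the two sides it gives a reaction energy in electronic energy at B3LYP-D3/TZVP in the gas phase (between the molecules of the two sides, each as the data set optimised it on its own) that comes to -9.8 kcal/mol. At this level the product lies lower than the forecaster expected when it judged the two sides close in energy. The way back meets a 67.8 kcal/mol reverse barrier in electronic energy at B3LYP-D3/TZVP in the gas phase (above the product as the data set optimised it on its own).

That leaves the comparison, item by item. On the barrier: the blind forecast of 52.0 kcal/mol for the barrier in electronic energy at B3LYP-D3/TZVP in the gas phase (above the reactant as the data set optimised it on its own) lies 6.1 kcal/mol under the calculated value. On the breaking bond to nitrogen: the blind forecast of 1.95 Å for C8-N7 at the transition state is 0.09 Å longer than the calculated value and counts as a hit. On the forming bond to nitrogen: the forecast of 2.05 Å for C6-N7 is 0.21 Å shorter than the calculated value. On the position of the saddle point: the blind forecast that the transition state would be central holds: the saddle point is central.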